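`[H]/N=[C:9](C)\[C:6](O)=[C:1](\C)[O:3]C`

Let us put the bond changes on the board. C9-O3 forms. C6-C9 breaks, and C1-O3 breaks as well. That is one new bond against two that are lost, and the molecule comes apart into two fragments.

Here is the reactant with its labels: `[H]/N=[C:9](C)\[C:6](O)=[C:1](\C)[O:3]C`. C9 is the imine carbon; it carries a methyl group and is joined to C6. C6 carries the hydroxyl group and is doubly bonded to C1. C1 carries a methyl group and the methoxy oxygen O3. Read along the chain, we have C9, C6, C1, O3, four atoms in a row. If O3 is to end up on C9, the two ends of that row have to meet. At the saddle point the reacting atoms form a ring of four atoms.

What leaves the board on the right? One fragment is `[H]/N=[C:9](/C)[O:3]C`, where the methoxy group now sits on the imine carbon. The other is `C[C:1]#[C:6]O`, in which C6 and C1, drawn with a double bond in the reactant, are drawn with a triple bond. The hydroxyl group stays on C6 and the methyl group stays on C1 throughout.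

So the methoxy group migrates from one end of the row to the other, and the two middle carbons are expelled as an alkyne. How high is the barrier for such a step? How does the energy of the two fragments compare with that of the reactant? And how far does the answer depend on the level we ask?

Here we need energies, and we fix our convention: unless something else is named, an energy here is an electronic energy at B3LYP-D3(BJ)/def2-SVP in the gas phase, and a barrier is counted from the minimum at the reactant end of the path. The saddle point and the minima on both sides of it were optimised there, and every other level is a single point on those structures.

At the geometry's own level we write down a barrier of 85.7 kcal/mol in electronic energy above the minimum at the reactant end of the path at B3LYP-D3(BJ)/def2-SVP in the gas phase. For the overall change the calculation gives a reaction energy in electronic energy between the minima at the two ends of the path at B3LYP-D3(BJ)/def2-SVP in the gas phase that comes to 21.5 kcal/mol.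

Now we go along the list of levels by name. We begin with the one that yields a barrier of 86.7 kcal/mol in electronic energy above the minimum at the reactant end of the path at B3LYP/def2-SVP//B3LYP-D3(BJ)/def2-SVP in the gas phase. As for the shift, set against B3LYP-D3(BJ)/def2-SVP, B3LYP/def2-SVP//B3LYP-D3(BJ)/def2-SVP moves the barrier, counted from the minimum at the reactant end of the path, by 1.0 kcal/mol, which counts as about the same, both in electronic energy in the gas phase. Its companion number is a reaction energy in electronic energy between the minima at the two ends of the path at B3LYP/def2-SVP//B3LYP-D3(BJ)/def2-SVP in the gas phase that comes to 18.6 kcal/mol.

Next on the board comes a barrier of 91.0 kcal/mol in electronic energy above the minimum at the reactant end of the path at M06-2X/def2-TZVP//B3LYP-D3(BJ)/def2-SVP in the gas phase. Set against B3LYP-D3(BJ)/def2-SVP, M06-2X/def2-TZVP//B3LYP-D3(BJ)/def2-SVP raises the barrier, counted from the minimum at the reactant end of the path, by 5.3 kcal/mol, both in electronic energy in the gas phase. Beside it we note a reaction energy in electronic energy between the minima at the two ends of the path at M06-2X/def2-TZVP//B3LYP-D3(BJ)/def2-SVP in the gas phase that comes to 19.5 kcal/mol.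

The remaining entry has a barrier of 87.8 kcal/mol in electronic energy above the minimum at the reactant end of the path at ωB97M-V/def2-TZVP//B3LYP-D3(BJ)/def2-SVP in the gas phase. For the two ends of the path we find a reaction energy in electronic energy between the minima at the two ends of the path at ωB97M-V/def2-TZVP//B3LYP-D3(BJ)/def2-SVP in the gas phase that comes to 21.7 kcal/mol. And for the shift, set against B3LYP-D3(BJ)/def2-SVP, ωB97M-V/def2-TZVP//B3LYP-D3(BJ)/def2-SVP raises the barrier, counted from the minimum at the reactant end of the path, by 2.1 kcal/mol, both in electronic energy in the gas phase.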